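Notes to self, starting with what sits at the reacting atoms, read straight off the drawing: `F[C:1]1=[CH:6][CH2:13][CH2:9][CH:7]=[CH:3]1.CN1C(=O)[CH:11]=[CH:5]C1=O>>F[c:1]1[cH:6][cH:13][cH:9][cH:7][cH:3]1.CN1C(=O)[CH2:11][CH2:5]C1=O`. As drawn, from left to right, this step is a transfer of two hydrogens from a dihydroarene to an alkene, drawn as one step.

The dihydroarene is a six-membered carbon ring. Its two double bonds, C1-C6 and C7-C3, are joined by the single bond C3-C1, and the fluorine sits on C1, at one end of that single bond. C6, C7 and C3 bear one hydrogen each. The remaining two ring atoms, C13 and C9, are neighbouring methylene carbons, and they are the atoms that give up hydrogen: H13 on C13, H9 on C9. Each keeps a second hydrogen that takes no part. C13 is attached to C6, and C6 to the fluorine-bearing C1. C9 is attached to C7, and C3 stands between C7 and C1. The fluorine is therefore two ring bonds from C13 and three from C9, and the two methylene carbons differ.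

The alkene is a five-membered imide ring: a nitrogen carrying a methyl group, flanked by two carbonyl groups, with C11-C5 as the double bond between the carbonyl carbons. C11 and C5 each bear one hydrogen and have one carbonyl carbon as a neighbour.

Two bonds form, H13-C11 and H9-C5, and two break, H13-C13 and C9-H9. C11-C5 drops to a single bond. In the six-membered ring, C13-C9, C13-C6, C9-C7 and C3-C1, all drawn single in the reactant, gain double-bond character, and C7-C3 and C1-C6, drawn double, become bonds of a benzene ring. The carbon-fluorine bond, the carbonyl groups and the nitrogen with its methyl group stay as drawn on both sides.

What comes out is fluorobenzene, with a new benzene ring and one hydrogen on each of C13 and C9, and the saturated imide, whose C11 and C5 each bear two hydrogens.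

Counted from the separated molecules; in this class two molecules meet at the saddle point; all at B3LYP-D3(BJ)/def2-SVP, geometries and harmonic frequencies too, as ideal gases at 298.15 K and 1 atm each. The Gibbs free energy of activation is the electronic barrier plus the changes in zero-point energy and thermal enthalpy, plus the entropy term, which is minus the temperature times the change in entropy. In electronic energy 14.8 kcal/mol, in free energy 24.6 kcal/mol: this reaction's correction comes to +9.8 kcal/mol. The entropy term alone comes to +13.7 kcal/mol: at the saddle point two molecules move as one unit, and free motion has turned into vibration. Four in five of 33 counted reactions of the class show a correction from +8.5 kcal/mol to +9.8 kcal/mol, median +8.8 kcal/mol; here it lies at the upper end of that range. A margin of 1.0 kcal/mol around the electronic barrier plus 8.8 kcal/mol took in at least four in five of these reactions: keep it for a further reaction. 14.8 kcal/mol plus 8.8 kcal/mol makes 23.6 kcal/mol; computed: 24.6 kcal/mol; the gap, 1.0 kcal/mol, lies inside the margin. B3LYP-D3(BJ)/def2-SVP puts this step's electronic barrier too low: on the same geometries ωB97M-V/def2-TZVP gives 26.8 kcal/mol.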